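Which bonds have to be made and broken in `C[Si](C)(C)C[C@H:8](C)[C:1](=O)[CH:2]=[N+:9]=[N-:6]>>C[Si](C)(C)C[C@H:8](C)[CH:2]=[C:1]=O.[N:9]#[N:6]`?

As drawn, from left to right, this step is a Wolff rearrangement.

Three bonds carry the answer: C8-C2 forms, C8-C1 breaks and C2-N9 breaks. So one bond forms and two break, all in the same step.

Now look at the reactant atom by atom. C1 is a carbonyl carbon, with its oxygen doubly bonded and with two carbon neighbours, C8 and C2. C8 is a stereocentre: it bears a hydrogen, a methyl group and a methylene that carries the trimethylsilyl group, and its fourth bond goes to C1. C2 bears one hydrogen and is drawn with a double bond to N9. N9 is drawn with a formal positive charge and a double bond to N6, which has a formal negative charge, so the chain from C2 to N6 is a diazo group. The silicon stands two bonds from C8, and the bonds around it are drawn the same on both sides of the arrow. The same goes for the bonds from C8 to its hydrogen, its methyl group and its methylene.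

Now follow the changes. C8 exchanges C1 as its partner for C2, and the drawn configuration at C8 reads the same with C2 standing where C1 stood. C2 parts from N9, and N9 and N6 leave as a free molecule of nitrogen with both formal charges gone; N9-N6, drawn double in the reactant, is drawn triple there. C1-C2 rises to a double bond, and with the oxygen still doubly bonded to C1, the organic product `C[C@H:8]([CH:2]=[C:1]=O)C[Si](C)(C)C` is a ketene, in which C2 bears its hydrogen and C8.

In this class one molecule passes through the saddle point; level, geometries and harmonic frequencies: B3LYP-D3(BJ)/def2-SVP; an ideal gas, 298.15 K, 1 atm; barriers count from the reactant at its lowest located minimum.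

The Gibbs free energy of activation is the electronic barrier plus the changes in zero-point energy and thermal enthalpy, plus the entropy term, which is minus the temperature times the change in entropy.

This reaction's barrier: 47.0 kcal/mol in electronic energy, 42.6 kcal/mol in free energy; the correction is -4.4 kcal/mol.

The entropy term alone comes to -1.4 kcal/mol: a single molecule keeps its translation and nearly all its rotation on the way to the saddle point.

104 reactions counted for the class: a median correction of -4.9 kcal/mol, four in five between -5.6 kcal/mol and -3.6 kcal/mol; here it lies inside that range.

A margin of 1.3 kcal/mol around the electronic barrier less 4.9 kcal/mol took in at least four in five of these reactions: keep it for a further reaction.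

What the median correction gives here, 42.1 kcal/mol, misses the computed 42.6 kcal/mol by 0.5 kcal/mol: inside the margin. B3LYP-D3(BJ)/def2-SVP puts this step's electronic barrier too high: on the same geometries ωB97M-V/def2-TZVP gives 38.9 kcal/mol.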